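Question: for the loss of water from `[H]/N=C(/C)NNO`, how does the computed barrier move when the level of theory is changed on fixed geometries?

Answer. The bonds change within a ring of six reacting atoms at the saddle point. Read the labelled reactant, `[H]/N=C(\[NH:6][NH:7][OH:5])[CH3:3]`. The methyl carbon C3 carries H3 and is joined to the amidine carbon. That carbon is joined to N6, N6 to N7, and N7 bears the hydroxyl oxygen O5. Going round from H3 through C3, the amidine carbon, N6, N7 and O5 brings the hydrogen beside the oxygen. Within this ring C3-H3 breaks. N7-O5 breaks as well, and O5-H3 forms, so the oxygen leaves as water, `O`. The N7-N6 bond, drawn single in the reactant, rises to a double bond in the other product, `[H]/N=C(\[NH+:6]=[N:7]\[H])[CH2-:3]`. As drawn, that product has a formal negative charge on C3 and a formal positive charge on N6. The whole step reads `[H]/N=C(\[NH:6][NH:7][OH:5])[CH3:3]>>[H]/N=C(\[NH+:6]=[N:7]\[H])[CH2-:3].[OH2:5]`.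

The saddle point and the minima on both sides of it were optimised at B3LYP-D3(BJ)/def2-SVP in the gas phase. Every other level enters as a single point on those geometries. Three things are open. What does the dispersion term do to the barrier? What does going to M06-2X/def2-TZVP do to it? How high does the barrier stand at each level?

The convention comes before any energy: what follows is electronic energy at B3LYP-D3(BJ)/def2-SVP in the gas phase wherever nothing else is named, with each barrier counted from the minimum at the reactant end of the path.

The shifts are taken in turn, beginning with the level that keeps the basis set of the geometry. According to the calculation, at B3LYP-D3(BJ)/def2-SVP, in electronic energy, the D3(BJ) dispersion term lowers the barrier, counted from the minimum at the reactant end of the path, by 1.1 kcal/mol. The other single point changes both parts of the level's name, and here in electronic energy in the gas phase, the change from B3LYP-D3(BJ)/def2-SVP to M06-2X/def2-TZVP//B3LYP-D3(BJ)/def2-SVP raises the barrier, counted from the minimum at the reactant end of the path, by 7.6 kcal/mol.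

Now the barriers themselves: on the geometries optimised at B3LYP-D3(BJ)/def2-SVP, the saddle point's and those of the minima on both sides, the barrier in electronic energy above the minimum at the reactant end of the path in the gas phase comes to 57.5 kcal/mol at B3LYP-D3(BJ)/def2-SVP, 58.6 kcal/mol at B3LYP/def2-SVP and 65.1 kcal/mol at M06-2X/def2-TZVP.

The reaction energies are taken in the same order of levels. The geometry's own level yields a reaction energy of 34.2 kcal/mol in electronic energy between the minima at the two ends of the path at B3LYP-D3(BJ)/def2-SVP in the gas phase. With the dispersion term left out, the computed value is a reaction energy of 34.0 kcal/mol in electronic energy between the minima at the two ends of the path at B3LYP/def2-SVP//B3LYP-D3(BJ)/def2-SVP in the gas phase. The last single point comes out as a reaction energy of 38.3 kcal/mol in electronic energy between the minima at the two ends of the path at M06-2X/def2-TZVP//B3LYP-D3(BJ)/def2-SVP in the gas phase.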